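Start with what sits on and next to the reacting atoms in this reaction: `Cl[C:9]#[N+:4][O-:1].C[Si](C)(C)/[CH:2]=[CH:6]\C>>C[Si](C)(C)[C@H:2]1[O:1][N:4]=[C:9](Cl)[C@H:6]1C`. The step drawn here, read from left to right, is a 1,3-dipolar cycloaddition of a nitrile oxide to an alkene.

What do you see on the left, in `Cl[C:9]#[N+:4][O-:1]`? A chain of three heavy atoms, C9, N4 and O1, with a chlorine atom on C9. C9 is triple-bonded to N4 and bears no hydrogen. N4 carries a formal positive charge, and O1, bonded to N4 alone, carries a formal negative charge.

And the partner, `C[Si](C)(C)/[CH:2]=[CH:6]\C`? It is an alkene with two different ends. C2 carries a trimethylsilyl group and one hydrogen, C6 a methyl group and one hydrogen, and as drawn these two groups stand cis across the C6-C2 double bond.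

Which atoms join? Two bonds form, C9-C6 and O1-C2. The carbon with the chlorine meets the carbon with the methyl group, and the oxygen meets the carbon with the silyl group. C6-C2 drops to a single bond, and C9-N4 drops to a double bond. At the saddle point the reacting atoms O1, N4, C9, C6 and C2 form a ring of five atoms.

What is new in the product, `C[Si](C)(C)[C@H:2]1[O:1][N:4]=[C:9](Cl)[C@H:6]1C`? It has a ring of five atoms, closed through O1-C2 and C9-C6, and the formal charges are gone. C2 now bears O1 and the silyl group, C6 bears C9 and the methyl group, and C9 bears its chlorine and a double bond to N4.

Gas phase, electronic energies, barriers from the complex of the two partners; the geometries come from B3LYP-D3(BJ)/def2-SVP. From the separated molecules this step's barrier at B3LYP-D3(BJ)/def2-SVP reads 1.2 kcal/mol; they first bind to a complex 7.3 kcal/mol below them, and from that complex the barriers here are counted. Keep basis-set superposition in mind: with a double-zeta basis, partners that sit close use each other's basis functions, so the complex and the saddle point both come out a few kcal/mol too low relative to the separated molecules. This step's barrier is 8.5 kcal/mol at B3LYP-D3(BJ)/def2-SVP and 11.9 kcal/mol at ωB97M-V/def2-TZVP: it moves by +3.4 kcal/mol. The 1,474 steps of its class computed alike show +2.7 kcal/mol in the median for that change, eight of ten between +1.7 kcal/mol and +3.5 kcal/mol: this step lies inside that span. What to allow for on a next step of this class computed alike: 1.0 kcal/mol around the barrier at B3LYP-D3(BJ)/def2-SVP with the class's median added, as in eight of ten or more of these steps. On this step itself 8.5 kcal/mol with the median added gives 11.2 kcal/mol, 0.7 kcal/mol from the 11.9 kcal/mol at ωB97M-V/def2-TZVP: within that allowance; taken as it is, the barrier at B3LYP-D3(BJ)/def2-SVP misses that at ωB97M-V/def2-TZVP by 3.4 kcal/mol; this step is itself among the 1,474 steps counted.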